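A: Begin at the reactant end, where the ring is still closed. The reaction as drawn is `C[N:5]1[CH2:8][C@:1](C)(c2ccccc2)[C:9]1=O>>C[N:5]=[C:9]=O.C[C:1](c1ccccc1)=[CH2:8]`.

B: Walk me round that ring.

A: It has four atoms: N5, C8, C1 and C9. N5 carries a methyl group, C8 is a methylene carbon, C1 carries a methyl group and a phenyl group, and C9 is the carbonyl carbon, bonded to N5 and to C1.

B: Now the right-hand side: tell me which atoms go where.

A: `C[N:5]=[C:9]=O` holds N5 and C9, with the oxygen on C9, and `C[C:1](c1ccccc1)=[CH2:8]` holds C1 and C8, with the phenyl group on C1. The methyl group on N5 and the two groups on C1 stay where they are.

B: So the ring has to come apart at two places.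

A: Two bonds break, C1-C9 and C8-N5. Both stand in the ring and they lie opposite each other. The other two ring bonds stay, and in the drawing C1-C8 rises to a double bond, as does N5-C9. As drawn, from left to right, this step is a [2+2] cycloreversion of a beta-lactam to an alkene and an isocyanate.

B: Fix the terms, then I have questions for the way along the path.

A: Unless something else is named, an energy here is an electronic energy at B3LYP-D3(BJ)/def2-SVP in the gas phase and a barrier is counted from the minimum at the reactant end of the path. Bond orders are Wiberg bond orders in the IAO basis and charges are IAO charges.

B: Start with C1-C9 and C8-N5, on the climb from the reactant end.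

A: For those two bonds, at 28% of the stretch of the path in which the bonds change, the electronic energy at B3LYP-D3(BJ)/def2-SVP in the gas phase is 38.3 kcal/mol above the minimum at the reactant end of the path, with C1-C9 at 1.63 Å (bond order 0.80), C8-N5 at 1.93 Å (0.75).

B: Where does the transition state lie?

A: 64% of the stretch of the path in which the bonds change lies before the transition state.

B: How far have C1-C9 and C8-N5 changed at that point?

A: At the transition state the two breaking bonds stand, on average, at 64% of their change in bond order; under 40% counts as early and over 60% as late, so it is late; the per cent of the stretch measures something else, the place on the way.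

B: How high does that point stand?

A: The calculation finds a 55.5 kcal/mol barrier in electronic energy above the minimum at the reactant end of the path at B3LYP-D3(BJ)/def2-SVP in the gas phase. Beside it stands a 58.3 kcal/mol barrier in electronic energy above the minimum at the reactant end of the path at ωB97M-V/def2-TZVP//B3LYP-D3(BJ)/def2-SVP in the gas phase.

B: Stay with C1-C9 and C8-N5 along the way on, then.

A: Along the path the bonds change in one stage. Then, at 99% of the stretch of the path in which the bonds change, the electronic energy at B3LYP-D3(BJ)/def2-SVP in the gas phase is 40.2 kcal/mol above the minimum at the reactant end of the path, with C1-C9 at 2.33 Å (bond order 0.07), C8-N5 at 2.38 Å (0.03). The path goes on beyond the point at 99% of that stretch: the energy there is still 33.6 kcal/mol above the minimum at the product end of the path. The step has a reaction energy that comes to 6.6 kcal/mol in electronic energy between the minima at the two ends of the path at B3LYP-D3(BJ)/def2-SVP in the gas phase.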